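`[CH:1]#[N+:4][S-:7].C/[CH:3]=[N:9]/c1ccc(Cl)cc1>>C[C@@H:3]1[S:7][N:4]=[CH:1][N:9]1c1ccc(Cl)cc1`

`FC(F)(F)[C:1]#[N+:4][S-:7].C/[CH:3]=[N:9]/c1ccc(Cl)cc1>>C[C@H:3]1[S:7][N:4]=[C:1](C(F)(F)F)[N:9]1c1ccc(Cl)cc1`

The two reactions shown share their class: either one, taken from left to right as drawn, is a 1,3-dipolar cycloaddition of a nitrile sulfide to an imine.

Same in the hydrogen member and the trifluoromethyl member: the imine on the left-hand side, with C3 carrying a methyl group and a hydrogen, N9 carrying the chlorophenyl group, and a double bond between C3 and N9. Its partner on the left is a nitrile sulfide, a chain in which C1 is triple-bonded to N4 and N4 is bonded to S7, with a formal plus on N4 and a formal minus on S7. So each left-hand side is two separate molecules.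

Each right-hand side is one molecule with a new five-membered ring and no formal charges. Going round, the ring reads C1, N4, S7, C3, N9, then back to C1.

Bond changes, for both members: two bonds form, C1-N9 and S7-C3. Nothing gets cut outright, as every atom pair bonded on the left is still bonded on the right. N9-C3 drops to a single bond. C1-N4 is triple on the left and double on the right.

The one changed group is whatever C1 carries: a hydrogen in the hydrogen member, a trifluoromethyl group in the trifluoromethyl member. On the left it stands on the nitrile sulfide's carbon end. On the right it stands on the ring carbon between N4 and N9. Either way, it is attached directly to an atom whose bonds change.

Lower means more negative or less positive, and a lower member is named only where the two differ by more than 1.0 kcal/mol; for both members the reaction energy is taken between the separate, relaxed molecules of the two sides, right-hand side less left-hand side; neither the kind of energy nor the level changes: each number is an electronic reaction energy at B3LYP-D3(BJ)/def2-SVP; the four numbers rest on the structures optimised in the gas phase.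

In the gas phase the reaction energy of the hydrogen member is -44.0 kcal/mol and that of the trifluoromethyl member -47.1 kcal/mol; the trifluoromethyl member's reaction energy is the lower of the two, by 3.1 kcal/mol.

The hydrogen member has a reaction energy of -41.8 kcal/mol in a conductor-like polarizable continuum model of acetonitrile, the trifluoromethyl member one of -47.3 kcal/mol; the difference comes to 5.5 kcal/mol, and the lower value belongs to the trifluoromethyl member.

On paper, the trifluoromethyl member's reaction forwards and the hydrogen member's backwards add up to an exchange, whose energy is the trifluoromethyl member's reaction energy less the hydrogen member's.

The hydrogen member's reaction energy shifts by +2.2 kcal/mol between the gas phase and the conductor-like model of acetonitrile; the trifluoromethyl member's shifts by -0.2 kcal/mol; the difference was -3.1 kcal/mol and becomes -5.5 kcal/mol: a change of 2.4 kcal/mol.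

The count for this class covers 67 pairs built from 56 reactions: 1.8 kcal/mol is the median size of a difference's change, 2.6 kcal/mol that of a reaction energy's shift; in eight pairs out of ten the change is 2.4 kcal/mol or less; for the 51 pairs that can be ranked in the gas phase, the ranking in the conductor-like model of acetonitrile is the same in 48, reversed in 1 and too close to call in 2; this pair was itself counted.

If the pair is a new one of this class, take the difference as it stands in the gas phase and use that value in the conductor-like model of acetonitrile: eight pairs out of ten stay within 2.4 kcal/mol; the ranking is kept in 48 of 51 ranked pairs; for a single reaction energy the median shift is 2.6 kcal/mol, above the difference's 1.8 kcal/mol yet under two times that; the counts compare one setting with the other and give no verdict on the continuum model.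

This pair's own difference changes by 2.4 kcal/mol between the two settings, within the rule's 2.4 kcal/mol; the ranking is the same both times: the trifluoromethyl member lies lower in the gas phase and in the conductor-like model of acetonitrile.

How often such an estimate holds was counted on some computed cases of the class; for further cases it may hold less often.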